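`CCC(=O)C[CH2:5][C:4](C)(C)[Se@@:7](C)=[O:2]`

H5-O2, H5-C5 and C4-Se7: which of these bonds are made and which are broken in `CCC(=O)C[CH2:5][C:4](C)(C)[Se@@:7](C)=[O:2]>>CCC(=O)C[CH:5]=[C:4](C)C.C[Se:7][OH:2]`?

As drawn, from left to right, this step is a selenoxide syn elimination.

What stands on the left? The single reactant, `CCC(=O)C[CH2:5][C:4](C)(C)[Se@@:7](C)=[O:2]`, is an open-chain ketone. Its carbonyl carbon carries an ethyl group on one side and, on the other, a methylene group that leads to C5. C5 is a methylene carbon too, and H5 is one of its two hydrogens. C4 is a quaternary carbon that carries two methyl groups and Se7. Se7 carries a methyl group and O2, is bound to O2 by a drawn double bond, and has a defined configuration as drawn.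

What stands on the right? Two molecules. `CCC(=O)C[CH:5]=[C:4](C)C` is again a ketone, now with a carbon-carbon double bond in its chain. `C[Se:7][OH:2]` holds the selenium, with O2 as a hydroxyl oxygen that bears the former H5.

Which bonds are new, and which are gone? H5-O2 is the one new bond. H5-C5 is lost, and C4-Se7 breaks, which parts the selenium fragment from the carbon chain. C5-C4 rises to a double bond. The selenium-oxygen link is drawn single on the right.

What sits at the reacting atoms on the product side? C5 carries one hydrogen, and Se7 carries two groups.

In this class one molecule becomes two; energies, geometries and harmonic frequencies alike come from B3LYP-D3(BJ)/def2-SVP, gas phase; for both reaction energies the reactant side's energy is taken off the product side's: a difference between the separate, relaxed molecules of the two sides; free energies are for ideal gases at 298.15 K, each species at 1 atm. This step's reaction energy: 3.4 kcal/mol in electronic energy, -14.6 kcal/mol in free energy; the correction is -18.0 kcal/mol. The entropy term alone comes to -16.2 kcal/mol: two molecules move and turn freely where one did, and what was vibration is now free motion; zero-point energy and thermal enthalpy make up the other -1.8 kcal/mol of the correction. Over all 8,144 computed steps in which one molecule becomes two, whatever their class, none larger than 24 non-hydrogen atoms, -15.1 kcal/mol is the median correction, and from -17.1 kcal/mol to -13.3 kcal/mol lie four in five; where no class is known, take 15.1 kcal/mol off the electronic reaction energy and keep a margin of 2.0 kcal/mol. That margin comes from the steps counted, most of which lose a small molecule, and does not hold for every class: many steps that split a molecule take off about 18 kcal/mol. Counting this class alone, 106 steps give a median correction of -15.1 kcal/mol, four in five between -16.4 kcal/mol and -14.1 kcal/mol; this step's own correction lies under that range. For a further step of the class: take 15.1 kcal/mol off its electronic reaction energy to obtain the one in free energy; margin 1.3 kcal/mol, as far as that range reaches from the median; the margins told here describe the correction's spread, not the reaction energy's accuracy. For this step the count of molecules alone leads to -11.7 kcal/mol, the calculation to -14.6 kcal/mol: a gap of 2.9 kcal/mol, outside the count's margin of 2.0 kcal/mol. With the class known, 3.4 kcal/mol less 15.1 kcal/mol comes to -11.7 kcal/mol, which leaves 2.9 kcal/mol to the computed -14.6 kcal/mol, outside the class's margin of 1.3 kcal/mol; on this step neither rule is the closer.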